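`Cl[C:9]#[N+:8][N-:4]c1ccccc1.C[C:3](CC(F)(F)F)=[O:6]`

The ring in which the bonds change has five atoms, C9, N8, N4, C3 and O6, and the labelled reaction of the chloro member shows it: `Cl[C:9]#[N+:8][N-:4]c1ccccc1.C[C:3](CC(F)(F)F)=[O:6]>>C[C@:3]1(CC(F)(F)F)[N:4](c2ccccc2)[N:8]=[C:9](Cl)[O:6]1`. Two bonds form in this ring, C9-O6 and N4-C3. In the starting molecule `Cl[C:9]#[N+:8][N-:4]c1ccccc1`, C9 carries a chlorine atom and is triply bonded to N8, and N8 is joined to N4, which bears the phenyl ring. The partner `C[C:3](=[O:6])CC(F)(F)F` brings C3 doubly bonded to O6, and O6-C3 drops to a single bond as the ring closes. The product `C[C@@:3]1(CC(F)(F)F)[O:6][C:9](Cl)=[N:8][N:4]1c1ccccc1` has N8 doubly bonded to C9, with the chlorine atom still on C9.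

The hydrogen member starts from `[CH:9]#[N+:8][N-:4]c1ccccc1`, with hydrogen on C9 in place of chlorine, and the partner is unchanged; its product is `C[C@:3]1(CC(F)(F)F)[O:6][CH:9]=[N:8][N:4]1c1ccccc1`. The one change sits directly on C9, an atom that gains a bond in this step, while N4, the atom at the other new bond, lies two bonds from C9. What does the exchange on C9 do to the barrier? How does the new bond at C9 stand at the transition state, and how does the one at the other end of the chain? What charge does C9 carry there, and where does each reaction end?

For the energies that follow, unless the sentence names something else, read every energy as electronic energy at ωB97M-V/def2-TZVP on geometries from B3LYP-D3(BJ)/def2-SVP in the gas phase and every barrier as measured from the separated molecules. On the barrier, going from the hydrogen member to the chloro member lowers the barrier in electronic energy above the separated molecules at ωB97M-V/def2-TZVP//B3LYP-D3(BJ)/def2-SVP in the gas phase by 1.5 kcal/mol, from 5.4 kcal/mol to 3.9 kcal/mol.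

Each member's transition state comes next. For its bonds and atoms, the charges are IAO charges and the bond orders are of Wiberg's kind, in the IAO basis, at B3LYP-D3(BJ)/def2-SVP. As for the position along the path, the transition state is early in both members. The group stands on C9. The bond to ask about now is C9-O6, and then N4-C3. Set against each other within one structure, N4-C3 and C9-O6 are about equally far along at the transition state of the hydrogen member, and at the transition state of the chloro member, N4-C3 and C9-O6 are about equally far along. Between the members, the two members are about the same in the C9-O6 distance, the N4-C3 distance, the charge on N4, the charge on O6 and the charge on C3, all at the transition state. On C9 itself, the charge on C9 at the transition state of the hydrogen member, 0.03 e, is more negative than that at the transition state of the chloro member, 0.08 e.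

At the end of the path stand the closed rings, and the reaction energy in electronic energy between the separate, relaxed molecules of the two sides at ωB97M-V/def2-TZVP//B3LYP-D3(BJ)/def2-SVP in the gas phase for the chloro member, -58.1 kcal/mol, is lower than that for the hydrogen member, -53.4 kcal/mol. The members also stand side by side in a second pair of barriers, where the barrier in electronic energy above the separated molecules at B3LYP-D3(BJ)/def2-SVP in the gas phase for the chloro member, 0.3 kcal/mol, is lower than that for the hydrogen member, 2.6 kcal/mol.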